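The bonds to be reckoned with carry the labels of this reaction: `[CH2:4]=[N+:1]=[N-:7].C[C:2](C1CC1)=[CH2:8]>>C[C@@:2]1(C2CC2)[CH2:4][N:1]=[N:7][CH2:8]1`. Two bonds have to be made, C4-C2 and N7-C8, and neither has a counterpart in the reactants. Two others go from double to single as drawn: C4-N1 drops to a single bond, and C2-C8 drops to a single bond. Every pair of atoms bonded in the reactants stays bonded in the product, so the step opens no connection outright. The molecules are diazomethane, `C=[N+]=[N-]`, the alkene `C=C(C)C1CC1`, and the cyclic product `CC1(C2CC2)CN=NC1`.

The step drawn here, read from left to right, is a 1,3-dipolar cycloaddition of a diazo compound to an alkene.

Diazomethane is a chain of three heavy atoms: C4 is doubly bonded to N1, and N1 is doubly bonded to N7. As drawn, N1 carries a formal positive charge and N7, the terminal atom of the chain, a formal negative charge. C4 bears nothing but its two hydrogens. The double bond of the alkene joins two carbons that are substituted differently. C8 is a methylene end with two hydrogens, while C2 carries a methyl group and a cyclopropyl group and no hydrogen. The cyclopropyl group is attached through one of its ring carbons, and its three-membered ring appears intact in the product.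

The labels fix which end meets which: C4 is joined to the substituted carbon C2, and N7 to the methylene end C8. The product ring is five-membered and runs from C2 through C4, N1, N7 and C8 back to C2. N1 and N7 are joined by a double bond in the drawing of the product, as they are in the drawing of diazomethane, and the formal charges are gone. C2 is now a ring carbon bonded to four carbons, still bearing the methyl and cyclopropyl groups. C4 and C8 are ring methylene groups, each standing between C2 and a nitrogen. At the transition state the reacting atoms C4, N1, N7, C8 and C2 form a ring of five atoms.

A bond's progress is the share made of its change in Wiberg bond order from end to end of the path; the energies, electronic, in the gas phase, at B3LYP-D3(BJ)/def2-SVP, count from the complex of the two partners. The step has a barrier of 19.4 kcal/mol and a reaction energy of -27.3 kcal/mol. The saddle point in numbers: C4-C2 2.23 Å (bond order 0.35) and N7-C8 2.28 Å (bond order 0.32). There the two forming bonds have come 34% of their way on the mean; in its class, 657 steps computed alike, the median is 34% and eight of ten lie between 27% and 39%: this step lies inside that span. Cut in two at their median reaction energy, -23.3 kcal/mol, these steps part so: the more downhill half has its saddle points at a median of 32%, the other half at 37%: in this class the bonds have come less far at the saddle points of the more downhill steps; this step is of the more downhill half. Its class beside two others computed alike, in the order of their median reaction energies; each gives that median and the median of how far the bonds have come at the saddle points: a 1,3-dipolar cycloaddition of a nitrile sulfide to an alkyne, 205 steps: -75.4 kcal/mol, 18%; this step's class, 657 steps: -23.3 kcal/mol, 34%; a [2+2] cycloreversion of a cyclobutanone to a ketene and an alkene, 32 steps: +22.7 kcal/mol, 52%. In this step's class the bonds have come within 7 points of the class's median in eight of ten or more of the steps: so much to allow for on a next step of the class; less far the more downhill that next step is. At the more reliable ωB97M-V/def2-TZVP the median reaction energy for this step's class would be about -31 kcal/mol in place of -23.3 kcal/mol. At ωB97M-V/def2-TZVP the median reaction energy for the 1,3-dipolar cycloaddition of a nitrile sulfide to an alkyne would be about -83 kcal/mol in place of -75.4 kcal/mol.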